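`CO[C:5](=[O:2])[N-:4][N+:7]#[C:8]COC(C)=O`

C8-O2 is the one bond that has to be made in `CO[C:5](=[O:2])[N-:4][N+:7]#[C:8]COC(C)=O>>CO[c:5]1[o:2][c:8](COC(C)=O)[n:7][n:4]1`, and none has to be broken outright. On the left, C5 carries the methoxy group, holds a double bond to O2 and is joined to N4, which bears the negative charge. N4 is joined to N7, which bears the positive charge and a triple bond to C8, and C8 carries the acetoxymethyl group. The atoms O2, C5, N4, N7 and C8 thus form an open chain, and the new bond joins its two ends, so a ring of five atoms closes. The drawn orders of three further bonds differ between the two sides. C5-O2 drops to a single bond. N4-C5 rises to a double bond. C8-N7, drawn triple on the left, stands double on the right. Both formal charges are absent from the drawn product. As drawn, from left to right, this step is a ring closure of an N-acyl nitrile imine to a 1,3,4-oxadiazole. The ring closes through the carbonyl oxygen of the alkoxycarbonyl group on nitrogen, not through that group's alkoxy oxygen.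

How high is the barrier on the way to the product, and what reaction energy separates the two ends? How far do these numbers differ from one level to the next? The saddle point and the minima on both sides were optimised at B3LYP-D3(BJ)/def2-SVP, and each further level here is a single point on those geometries. The level is B3LYP-D3(BJ)/def2-SVP in the gas phase, the energies are given in electronic energy and a barrier is counted from the reactant at its lowest located minimum, unless something else is named. For the level of the structures themselves, the calculation gives a 10.6 kcal/mol barrier above the reactant at its lowest located minimum, in electronic energy at B3LYP-D3(BJ)/def2-SVP in the gas phase. The two ends of the step are separated by a reaction energy that comes to -23.8 kcal/mol between the reactant and the product, each at its lowest located minimum, in electronic energy at B3LYP-D3(BJ)/def2-SVP in the gas phase.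

The next level keeps the basis set of the optimisation and exchanges the functional. On those geometries, the calculation yields an 11.1 kcal/mol barrier above the reactant at its lowest located minimum, in electronic energy at PBE0-D3(BJ)/def2-SVP//B3LYP-D3(BJ)/def2-SVP in the gas phase. For the two ends, the same geometries give a reaction energy that comes to -27.7 kcal/mol between the reactant and the product, each at its lowest located minimum, in electronic energy at PBE0-D3(BJ)/def2-SVP//B3LYP-D3(BJ)/def2-SVP in the gas phase. In electronic energy in the gas phase, the change from B3LYP-D3(BJ)/def2-SVP to PBE0-D3(BJ)/def2-SVP//B3LYP-D3(BJ)/def2-SVP moves the barrier, counted from the reactant at its lowest located minimum, by 0.5 kcal/mol: the two values count as about the same.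

The remaining level exchanges both the functional and the basis set. On the same geometries, the calculation yields a 10.4 kcal/mol barrier above the reactant at its lowest located minimum, in electronic energy at ωB97X-D/6-311+G(d,p)//B3LYP-D3(BJ)/def2-SVP in the gas phase. For the two ends, those geometries give a reaction energy that comes to -28.2 kcal/mol between the reactant and the product, each at its lowest located minimum, in electronic energy at ωB97X-D/6-311+G(d,p)//B3LYP-D3(BJ)/def2-SVP in the gas phase. In electronic energy in the gas phase, the change from B3LYP-D3(BJ)/def2-SVP to ωB97X-D/6-311+G(d,p)//B3LYP-D3(BJ)/def2-SVP moves the barrier, counted from the reactant at its lowest located minimum, by 0.2 kcal/mol: the two values count as about the same.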